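We begin at the reactant end of the path, with two molecules on the board. The ketene is `O=[C:3]=[C:6](F)F`: C3 carries the oxygen and is joined by a double bond to C6, and C6 carries both fluorines. The alkyne is `COC(OC)[C:1]#[CH:2]`: C1 and C2 share the triple bond, C2 bears a hydrogen, and C1 bears a carbon with two methoxy groups. Written as a whole, the change is `O=[C:3]=[C:6](F)F.COC(OC)[C:1]#[CH:2]>>COC(OC)[C:1]1=[CH:2][C:6](F)(F)[C:3]1=O`. As drawn, from left to right, this step is a [2+2] cycloaddition of a ketene with an alkyne to a cyclobutenone.

Reading the drawing, two bonds form, C6-C2 and C3-C1. Each joins an atom of the ketene to an atom of the alkyne. C3 and C6 are neighbours, and C1 and C2 are neighbours, so the two new bonds close a ring. C6-C3 drops to a single bond. C1-C2, a triple bond on the left of the arrow, is a double bond on the right. The product is `COC(OC)[C:1]1=[CH:2][C:6](F)(F)[C:3]1=O`, and it holds a four-membered ring. In that ring C3 keeps its oxygen, C6 keeps both fluorines, and C2 keeps its hydrogen.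

We fix our terms now, ahead of the walk along the path. Throughout, bond orders are Wiberg bond orders in the IAO basis. For the energies, the setting, unless another is named: electronic energy, B3LYP-D3(BJ)/def2-SVP, the gas phase, with a barrier measured from the complex of the two partners.

The two bonds to watch are C6-C2 and C3-C1. Once 1% of the stretch of the path in which the bonds change lies behind, the electronic energy at B3LYP-D3(BJ)/def2-SVP in the gas phase has come to 7.0 kcal/mol above the complex of the two partners; C6-C2 measures 2.96 Å (bond order 0.02), C3-C1 measures 2.40 Å (0.09).

Where does the transition state lie? 16% of the stretch of the path in which the bonds change lies before the transition state. At that saddle point the calculation gives a 10.5 kcal/mol barrier at B3LYP-D3(BJ)/def2-SVP in the gas phase, in electronic energy, above the complex of the two partners. Right beside it stands a 13.1 kcal/mol barrier at ωB97M-V/def2-TZVP//B3LYP-D3(BJ)/def2-SVP in the gas phase, in electronic energy, above the complex of the two partners.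

How far have the two forming bonds come there? The two forming bonds have made 22% of their change in bond order at the transition state, on average: by that measure (under 40% early, over 60% late) it is early; where it lies on the way, in per cent of the stretch, is another measure. Which of the two has come further? C3-C1 is further along than C6-C2 at the transition state.

Do C3-C1 and C6-C2 change together or one after the other? Along the path C3-C1 changes before C6-C2. Counted along the stretch, C3-C1 is half changed at 21% of the stretch of the path in which the bonds change, and C6-C2 is half changed at 65% of that stretch. The path runs in two stages through a single transition state, with no minimum between them.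

We walk on past the saddle point and look again at C6-C2 and C3-C1, the same two pairs of atoms. Once 49% of the stretch of the path in which the bonds change lies behind, the electronic energy at B3LYP-D3(BJ)/def2-SVP in the gas phase has come to 4.5 kcal/mol above the complex of the two partners; C6-C2 measures 2.54 Å (bond order 0.34), C3-C1 measures 1.55 Å (0.79).

The point at 49% of that stretch is not the path's end: its energy stands 70.8 kcal/mol above the minimum at the product end of the path. The step as a whole has a reaction energy of -66.3 kcal/mol at B3LYP-D3(BJ)/def2-SVP in the gas phase, in electronic energy, between the minima at the two ends of the path.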